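`CO[C:6]1=[C:8](Cl)[CH2:4][O:5][C:2](=O)[CH2:1]1>>CO[C:6]([C:8](Cl)=[CH2:4])=[CH2:1].O=[C:2]=[O:5]`

`CC(C)C[C:6]1=[C:8](Cl)[CH2:4][O:5][C:2](=O)[CH2:1]1>>CC(C)C[C:6]([C:8](Cl)=[CH2:4])=[CH2:1].O=[C:2]=[O:5]`

Each of the two reactions drawn here, read from left to right, is a retro-hetero-Diels-Alder loss of carbon dioxide from a 3,6-dihydro-2-pyranone to a diene.

Both reactions share one six-membered ring and one set of bond changes. In the methoxy member and in the isobutyl member, the ring runs through C1, C2, O5, C4, C8 and C6 and closes back on C1. C2 is the carbonyl carbon of the ring ester and bears an oxygen atom outside the ring, O5 is the ester oxygen within the ring, and C1 and C4 are methylene carbons. C6 and C8 are joined by the ring double bond, and C8 bears a chlorine atom. Two bonds break, C1-C2 and C4-O5, and no new bond joins atoms that were apart. The four remaining ring bonds change their order: C1-C6, C8-C4 and O5-C2 each rise to a double bond, and C6-C8 drops to a single bond. The one group that differs stands on C6: the methoxy member has a methoxy group there, attached through its oxygen, and the isobutyl member has an isobutyl group, attached through its methylene carbon. C6 keeps both ring neighbours, its two ring bonds change order, and it lies next to C1, one end of a breaking bond. The products are carbon dioxide, built from C2, O5 and the carbonyl oxygen, and a diene with the chain C1, C6, C8, C4, which carries the varied group on C6 and chlorine on C8.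

Both levels are asked on one set of geometries, optimised at B3LYP-D3(BJ)/def2-SVP; for either member a barrier is the height above the reactant at its lowest located minimum; electronic energy and the gas phase hold for every barrier here; no lower barrier is named where the two lie within 1.0 kcal/mol.

The barriers at B3LYP-D3(BJ)/def2-SVP are 32.5 kcal/mol for the methoxy member and 41.3 kcal/mol for the isobutyl member; between the two lies a gap of 8.8 kcal/mol, the methoxy member being the lower.

For the methoxy member the barrier at B3LYP-D3(BJ)/def2-TZVP is 28.6 kcal/mol, for the isobutyl member it is 37.9 kcal/mol: the methoxy member has the lower one, by 9.3 kcal/mol.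

From B3LYP-D3(BJ)/def2-SVP to B3LYP-D3(BJ)/def2-TZVP the methoxy member's barrier moves by -3.9 kcal/mol and the isobutyl member's by -3.4 kcal/mol; the gap, the isobutyl member's barrier less the methoxy member's, goes from +8.8 kcal/mol to +9.3 kcal/mol: a move of 0.5 kcal/mol.

Taking the counted pairs of the class together, 387 pairs of 306 reactions, a gap moves by 0.4 kcal/mol in the median where a barrier moves by 3.0 kcal/mol (sizes alone), and by 0.8 kcal/mol or less in eight pairs of ten; among the 267 pairs with a called gap at B3LYP-D3(BJ)/def2-SVP the order is the same at B3LYP-D3(BJ)/def2-TZVP for 244, the other way round for none and too close to call for 23; this pair is one of those counted.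

If a further pair of this class is in question, the gap at B3LYP-D3(BJ)/def2-TZVP is usually found within 0.8 kcal/mol of the gap at B3LYP-D3(BJ)/def2-SVP; a single barrier is another matter: its median move, 3.0 kcal/mol, is at least twice the gap's, 0.4 kcal/mol; none of these numbers says how accurate either level is.

For this pair the gap's move is 0.5 kcal/mol: within the 0.8 kcal/mol of eight in ten; the pair's order holds: the methoxy member has the lower barrier at B3LYP-D3(BJ)/def2-SVP and at B3LYP-D3(BJ)/def2-TZVP.

How often such an estimate holds was counted on some computed cases of the class; for further cases it may hold less often.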